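Start with what the forecaster could see, and what not. It had the drawn structures, the list of bonds that change, the method and the medium. It had no energy, no length and no bond order. You are in the same position for a moment, so look at the reactant, `[H]/[N:1]=[CH:6]/[C:8](C)(C)[CH:11]1[NH:9][CH:4]1[NH2:7]`. A three-membered ring is built from C4, N9 and C11. C4 carries the amino nitrogen N7 with the hydrogen H7. C11 carries the quaternary carbon C8 with its two methyl groups, and C8 leads on through C6 to the imine nitrogen N1.

What has to happen? The products are `[H]/[N:7]=[CH:4]/[CH:11]=[N:9]\[H]` and `C[C:8](C)=[CH:6][NH2:1]`. The bond N1-H7 forms. The bond H7-N7 breaks, the ring bond C4-N9 breaks, and the bond C8-C11 breaks. That cuts the molecule in two. In the drawn products C4-N7 rises to a double bond, C11-N9 rises to a double bond, C8-C6 rises to a double bond, and N1-C6 drops to a single bond.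

Now the reasoning from the structures alone. The forecaster reasoned that opening the small ring would help the step along. It thought the two methyl groups on the quaternary carbon would support the developing alkene. It reasoned that the amino group would push electrons toward its ring carbon as the ring nitrogen departs. Against this the forecaster argued that breaking three single bonds in one motion should cost more than a plain ring opening would. The barrier it guessed was a balance of these two sides. For the geometry, the forecaster pictured a ring bond stretched but still partly there. It expected the hydrogen to lie between the two nitrogens with its new bond still elongated. From bonds roughly midway the forecaster concluded that the transition state should be central.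

On to the calculation, geometry first. The reacting atoms form a ring of eight atoms at the saddle point, and the motion across it has a single imaginary frequency of 983i cm-1. Where is the hydrogen? The optimised saddle point has N1-H7 at 1.19 Å at the transition state, and the bond it is leaving is H7-N7 at 1.41 Å. The forecast of 1.35 Å for N1-H7 came out 0.16 Å too long. And the ring bond? It starts as C4-N9 at 1.47 Å at the reactant end of the path and is found as C4-N9 at 2.22 Å at the transition state. On this length, the forecast of 2.05 Å for C4-N9 came out 0.17 Å too short. The third breaking bond goes from C8-C11 at 1.54 Å at the reactant end of the path to C8-C11 at 1.66 Å at the transition state.

How far has each bond come? A word on the measures: the bond orders are of Wiberg's kind, in the IAO basis and the charges are IAO charges, at B3LYP-D3(BJ)/def2-SVP. For the hydrogen, N1-H7 stands at 59% of its change in bond order at the transition state, and H7-N7 stands at 61% of its change in bond order. In the ring, C4-N9 stands at 73% of its change in bond order. At the quaternary carbon, C8-C11 stands at 18% of its change in bond order. Over the set, on average the four forming and breaking bonds stand at 53% of their change in bond order. As to where the saddle point lies, the blind forecast that the transition state would be central holds: the saddle point is central.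

How high is the climb? First the convention: unless something else is named, an energy here is an electronic energy at ωB97M-V/def2-TZVP on geometries from B3LYP-D3(BJ)/def2-SVP in the gas phase, and a barrier is counted from the minimum at the reactant end of the path. The geometry method itself yields a barrier of 41.4 kcal/mol in electronic energy above the minimum at the reactant end of the path at B3LYP-D3(BJ)/def2-SVP in the gas phase. A second functional on the same geometries returns a barrier of 51.1 kcal/mol in electronic energy above the minimum at the reactant end of the path at M06-2X/def2-TZVP//B3LYP-D3(BJ)/def2-SVP in the gas phase. The third functional comes to a barrier of 50.6 kcal/mol in electronic energy above the minimum at the reactant end of the path at ωB97M-V/def2-TZVP//B3LYP-D3(BJ)/def2-SVP in the gas phase. The blind forecast of 33.0 kcal/mol for the barrier in electronic energy above the minimum at the reactant end of the path at ωB97M-V/def2-TZVP//B3LYP-D3(BJ)/def2-SVP in the gas phase came out 17.6 kcal/mol too low.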